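`C=[CH:3][N:6]=[C:4]=N`

What can be read off the drawing before anything else? C3 carries three partners: a methylene end by a double bond, the hydrogen H3 and the nitrogen N6. N6 links C3 to C4, so the two carbons are not bonded to each other. C4 sits in the middle of a chain of cumulated double bonds, one to N6 and one to a terminal nitrogen that bears its own hydrogen. The reaction as drawn is `C=[CH:3][N:6]=[C:4]=N>>[H]/N=[CH:4]\[N:6]=[C:3]=C`.

Which bonds must change to get from one side to the other? C4-H3 forms and C3-H3 breaks. C3-N6 rises to a double bond, and N6-C4 drops to a single bond. On the right-hand side C3 holds only two partners, the methylene end and N6, each by a double bond. C4 now holds the former H3, N6 and the terminal nitrogen, which keeps its hydrogen and its double bond to C4. H3 therefore travels from one carbon to the other across N6, and the reacting atoms form a ring of four atoms: C3, N6, C4 and H3.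

What would someone with only these structures say about that journey? The forecaster reasoned that N6 would hold the two carbons apart. It reasoned that the hydrogen would have to stretch a long way from C3 to reach C4. The forecaster thought the cumulated bonds at C4 would have to bend strongly to expose that carbon. It expected nothing in the molecule to pay back these costs. The tight ring should then govern the barrier. The forecaster judged that C3 and C4 would play comparable roles in the passage. It reasoned that the hydrogen would be shared evenly between them at the ridge. The breaking of C3-H3 and the forming of C4-H3 should then run together. The transition state should lie centrally on the path. The forecaster expected a single stage with no intermediate along the way.

A sceptic wants four things settled now: how many stages there are, how high the top lies, where it lies, and how the two bonds to H3 relate. Any number needs its terms stated first. The level is B3LYP-D3(BJ)/def2-SVP in the gas phase and the energies are given in electronic energy, unless something else is named; a barrier is counted from the minimum at the reactant end of the path. By bond order is meant the Wiberg bond order in the IAO basis, by charge the IAO charge.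

How many stages does the path have? The blind forecast that the path would run in one stage holds: the path has a single stage.

Where does H3 stand between C3 and C4 on the way? The two bonds to the hydrogen are the thing to look at, by length and by bond order. At 50% of the stretch of the path in which the bonds change the electronic energy at B3LYP-D3(BJ)/def2-SVP in the gas phase is 84.1 kcal/mol above the minimum at the reactant end of the path, with C4-H3 at 1.40 Å (bond order 0.41), C3-H3 at 1.43 Å (0.42).

Where, then, is the top of the climb? The transition state comes at 54% of the stretch of the path in which the bonds change. How high is that top? The calculation puts it at a barrier of 84.3 kcal/mol in electronic energy above the minimum at the reactant end of the path at B3LYP-D3(BJ)/def2-SVP in the gas phase. A second opinion on the same geometry comes as a barrier of 82.2 kcal/mol in electronic energy above the minimum at the reactant end of the path at ωB97M-V/def2-TZVP//B3LYP-D3(BJ)/def2-SVP in the gas phase.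

On the height itself: the blind forecast of 60.0 kcal/mol for the barrier in electronic energy above the minimum at the reactant end of the path at B3LYP-D3(BJ)/def2-SVP in the gas phase lies 24.3 kcal/mol under the calculated value. As for the place of the saddle point, the blind forecast that the transition state would be central holds: judged by how far the bond changes have come, the transition state is central.

Do the hydrogen's two bonds move as one? The forecast that the two bonds would change together along the path is left without a verdict here.

What remains to be looked at behind the saddle point? The same two bonds again, at a point near the close of the stretch in which they change. At 96% of the stretch of the path in which the bonds change the electronic energy at B3LYP-D3(BJ)/def2-SVP in the gas phase is 61.6 kcal/mol above the minimum at the reactant end of the path, with C4-H3 at 1.13 Å (bond order 0.84), C3-H3 at 1.82 Å (0.04). The point at 96% of that stretch is not the path's end: its energy stands 47.7 kcal/mol above the minimum at the product end of the path. The step as a whole has a 13.9 kcal/mol reaction energy in electronic energy between the minima at the two ends of the path at B3LYP-D3(BJ)/def2-SVP in the gas phase.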